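`c1cc[c:3]([O:4]/[CH:7]=[N:1]/c2cccnc2)cc1>>c1cc[c:3]([N:1](c2cccnc2)[CH:7]=[O:4])cc1`

`Fc1ccccc1/[N:1]=[CH:7]/[O:4][c:3]1ccccc1>>Fc1ccccc1[N:1]([CH:7]=[O:4])[c:3]1ccccc1`

The two reactions drawn here belong to one class: read from left to right, each is a Chapman rearrangement.

Same core in the 3-pyridyl member and the 2-fluorophenyl member: an unsubstituted phenyl ring is attached through its ring carbon C3 to O4, O4 is bonded to C7, C7 bears one hydrogen, and C7 is double-bonded to N1. Each reactant is an aryl formimidate with a second aryl group on N1. In both reactions the C3-N1 bond forms and the C3-O4 bond breaks, so the phenyl ring starts on O4 and ends on N1. O4-C7 rises to a double bond and C7-N1 drops to a single bond.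

The one change is the aryl group on N1, and it sits directly on an atom that gains a bond. The 3-pyridyl member has a six-membered pyridine ring there, with the ring nitrogen one carbon removed from the ring carbon bonded to N1. The 2-fluorophenyl member has a benzene ring there, with fluorine on the ring carbon next to the one bonded to N1. This group stays on N1 from reactant to product.

Each product is a formamide: C7 keeps its hydrogen, carries O4 as a carbonyl oxygen and is bonded to N1. N1 now carries two rings, the phenyl ring and the 3-pyridyl ring in one product, the phenyl ring and the 2-fluorophenyl ring in the other.

Every barrier below is computed at B3LYP-D3(BJ)/def2-SVP in the gas phase; no structure is optimised anew for the other kind of energy: geometries and harmonic frequencies are those of B3LYP-D3(BJ)/def2-SVP; a barrier means, for both members, the height above the reactant at its lowest located minimum; at 1.0 kcal/mol or less a gap counts as too close to call; the zero-point-corrected energy is the electronic energy plus the zero-point energy of the harmonic vibrations.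

The 3-pyridyl member's barrier stands at 45.0 kcal/mol and the 2-fluorophenyl member's at 43.1 kcal/mol in electronic energy, a gap of 1.9 kcal/mol with the 2-fluorophenyl member as the lower.

In the zero-point-corrected energy, the 3-pyridyl member has a barrier of 43.2 kcal/mol and the 2-fluorophenyl member one of 41.4 kcal/mol; the 2-fluorophenyl member's is the lower by 1.8 kcal/mol.

The 3-pyridyl member's barrier moves by -1.8 kcal/mol from electronic energy to the zero-point-corrected energy, the 2-fluorophenyl member's by -1.7 kcal/mol: the gap (the 2-fluorophenyl member's barrier less the 3-pyridyl member's) goes from -1.9 kcal/mol to -1.8 kcal/mol and so moves by 0.1 kcal/mol.

Over 178 counted pairs, made of 132 reactions of this class, a single barrier moves by a median of 1.6 kcal/mol, the gap of a pair by a median of 0.2 kcal/mol, signs left aside; eight of ten gaps keep within 0.3 kcal/mol; counted over the 99 pairs whose gap is called in electronic energy: the same order in the zero-point-corrected energy in 86, the other order in none, too close to call in 13; this pair is one of those counted.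

With a further pair of the class in view, the gap in the zero-point-corrected energy is usually found within 0.3 kcal/mol of the gap in electronic energy; a barrier by itself moves by 1.6 kcal/mol in the median, at least twice as far as a gap (0.2 kcal/mol); what is counted is how the change of the kind of energy carries through a pair, not the error of the harmonic treatment.

For this pair the gap's move is 0.1 kcal/mol: within the 0.3 kcal/mol of eight in ten; the order of the two holds, with the 2-fluorophenyl member the lower in electronic energy as in the zero-point-corrected energy.

How often such an estimate holds was counted on some computed cases of the class; for further cases it may hold less often.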